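`CC(=O)[N:5]=[S@@:3](C1CCC1)[CH2:6][C:2](C)=[CH2:4]`

On the drawn structures, the reacting sulfur S3 carries a cyclobutyl ring and the reacting nitrogen N5 carries an acetyl group: `CC(=O)[N:5]=[S@@:3](C1CCC1)[CH2:6][C:2](C)=[CH2:4]>>CC(=O)[N:5]([CH2:4][C:2](C)=[CH2:6])[S:3]C1CCC1`. S3 also holds the methylene carbon C6. C6 is joined to C2, which bears a methyl group and a double bond to the end methylene carbon C4.

The step drawn here, read from left to right, is a [2,3] rearrangement of an allyl sulfilimine to an N-allyl sulfenamide.

Reading across the arrow, C4-N5 forms and C6-S3 breaks. C2-C6 rises to a double bond, and C4-C2 drops to a single bond. S3 keeps its cyclobutyl ring and stays on N5, now through a single bond.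

The forecaster pictured a cyclic transition state in which both bonds would change together. It reasoned that the barrier would come from the cost of assembling that ring and from partly losing the sulfur-nitrogen multiple bonding. It also reasoned that good overlap between nitrogen and the alkene end should offset part of that cost. The forecaster expected the methyl group on C2 to move the barrier little either way. For the overall energy change, the forecaster reasoned that a charge-separated sulfilimine should release energy on becoming a neutral compound with ordinary single bonds. It thought that trading one carbon-carbon double bond for another should change little.

What follows is electronic energy at ωB97M-V/def2-TZVP on geometries from B3LYP-D3(BJ)/def2-SVP in the gas phase, with each barrier counted from the reactant at its lowest located minimum, wherever nothing else is named.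

The calculation puts the climb at a 25.3 kcal/mol barrier above the reactant at its lowest located minimum, in electronic energy at ωB97M-V/def2-TZVP//B3LYP-D3(BJ)/def2-SVP in the gas phase. The blind forecast of 20.0 kcal/mol for the barrier in electronic energy above the reactant at its lowest located minimum at ωB97M-V/def2-TZVP//B3LYP-D3(BJ)/def2-SVP in the gas phase came out 5.3 kcal/mol too low.

The other starting point gives a 25.3 kcal/mol barrier above the minimum at the reactant end of the path, in electronic energy at ωB97M-V/def2-TZVP//B3LYP-D3(BJ)/def2-SVP in the gas phase.

Changing the method on the same structures gives a spread of values: on the geometries optimised at B3LYP-D3(BJ)/def2-SVP, the saddle point's and those of the minima on both sides, the barrier in electronic energy above the reactant at its lowest located minimum in the gas phase comes to 13.9 kcal/mol at B3LYP-D3(BJ)/def2-SVP, 20.5 kcal/mol at ωB97X-D/def2-SVP, 24.8 kcal/mol at ωB97X-D/def2-TZVP and 25.3 kcal/mol at ωB97M-V/def2-TZVP. Set against the geometry's own level, from B3LYP-D3(BJ)/def2-SVP to ωB97X-D/def2-SVP//B3LYP-D3(BJ)/def2-SVP the barrier, counted from the reactant at its lowest located minimum, rises by 6.6 kcal/mol; both barriers are in electronic energy in the gas phase. The next comparison uses the triple-zeta basis: from B3LYP-D3(BJ)/def2-SVP to ωB97X-D/def2-TZVP//B3LYP-D3(BJ)/def2-SVP the barrier, counted from the reactant at its lowest located minimum, rises by 10.9 kcal/mol; both barriers are in electronic energy in the gas phase.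

Solvent comes last. At B3LYP-D3(BJ)/def2-SVP, in electronic energy, a conductor-like polarizable continuum model of acetonitrile in place of the gas phase raises the barrier, counted from the reactant at its lowest located minimum, by 2.7 kcal/mol. In the next comparison, at B3LYP-D3(BJ)/def2-SVP, in electronic energy, the SMD (solvation model based on density) continuum model of acetonitrile in place of the gas phase raises the barrier, counted from the reactant at its lowest located minimum, by 2.1 kcal/mol. Then, at B3LYP-D3(BJ)/def2-SVP, in electronic energy, a conductor-like polarizable continuum model of toluene in place of the gas phase raises the barrier, counted from the reactant at its lowest located minimum, by 1.4 kcal/mol. Finally, at B3LYP-D3(BJ)/def2-SVP, in electronic energy, the SMD (solvation model based on density) continuum model of toluene in place of the gas phase moves the barrier, counted from the reactant at its lowest located minimum, by 0.6 kcal/mol: the two values count as about the same.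

Now to where the step leads. The step delivers a reaction energy of -21.2 kcal/mol between the reactant and the product, each at its lowest located minimum, in electronic energy at ωB97M-V/def2-TZVP//B3LYP-D3(BJ)/def2-SVP in the gas phase. The blind forecast of -25.0 kcal/mol for the reaction energy in electronic energy between the reactant and the product, each at its lowest located minimum at ωB97M-V/def2-TZVP//B3LYP-D3(BJ)/def2-SVP in the gas phase came out 3.8 kcal/mol too low. The path closes with a reaction energy of -16.6 kcal/mol between the minima at the two ends of the path, in electronic energy at ωB97M-V/def2-TZVP//B3LYP-D3(BJ)/def2-SVP in the gas phase.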